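The forecaster had the drawn structures, the bonds that change, the level and the medium to go on, and no number from the calculation: no energy, no length, no bond order. The drawing is this: `O=[C:4]([N:5]=[N+:8]=[N-:2])[c:7]1cccc(C2CCC2)c1>>[N:2]#[N:8].O=[C:4]=[N:5][c:7]1cccc(C2CCC2)c1`. As drawn, from left to right, this step is a Curtius rearrangement.

Read the left side from the carbonyl end. C4 carries the oxygen, the ring carbon C7 and the azide chain, whose nitrogens run N5, N8, N2. The ring is a benzene ring with a cyclobutyl group meta to C7, and that cyclobutyl ring has four carbons. On the right stand dinitrogen, made of N8 and N2, and an isocyanate in which N5 sits between C4 and C7. One bond forms, C7-N5. Two bonds break, C7-C4 and N5-N8. C4-N5 rises to a double bond, and N8-N2 rises to a triple bond. So C7 changes partner from C4 to N5, and N8 and N2 leave as a molecule of their own.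

The forecaster reasoned that the meta cyclobutyl group should do little to how the ring migrates. The forecaster expected the ring to bridge C4 and N5 through its pi system, and that should help the shift along compared with a simple alkyl group. It reasoned that this azide would still need heating, and the forecaster inferred a figure for the barrier from that. For the transition state the forecaster pictured C7 bridged between C4 and N5. It expected a C7-C4 bond lengthened yet partly intact. It expected C7-N5 to be already forming. It guessed a distance for each of the two. The forecaster reasoned that the dinitrogen would be largely formed and that the migration would be only partway along. The forecaster concluded that the transition state would be central.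

Turn now to the calculation, and to the height of the climb: energies are given in electronic energy at ωB97M-V/def2-TZVP//B3LYP-D3(BJ)/def2-SVP in the gas phase, unless something else is named, and a barrier is counted from the reactant at its lowest located minimum. The surrounding medium is one thing to try. Going from the gas phase to a conductor-like polarizable continuum model of acetonitrile at B3LYP-D3(BJ)/def2-SVP, in electronic energy, lowers the barrier, counted from the reactant at its lowest located minimum, by 2.6 kcal/mol. Going from the gas phase to a conductor-like polarizable continuum model of toluene at B3LYP-D3(BJ)/def2-SVP, in electronic energy, lowers the barrier, counted from the reactant at its lowest located minimum, by 1.4 kcal/mol. Next comes the choice of method. With the saddle point and the minima on both sides kept as optimised at B3LYP-D3(BJ)/def2-SVP, the barrier in electronic energy above the reactant at its lowest located minimum in the gas phase comes to 41.1 kcal/mol at B3LYP-D3(BJ)/def2-SVP, 35.4 kcal/mol at B3LYP/6-31G(d), 43.4 kcal/mol at ωB97X-D/def2-SVP, 36.7 kcal/mol at ωB97X-D/def2-TZVP and 32.0 kcal/mol at ωB97M-V/def2-TZVP. The blind forecast of 27.0 kcal/mol for the barrier in electronic energy above the reactant at its lowest located minimum at ωB97M-V/def2-TZVP//B3LYP-D3(BJ)/def2-SVP in the gas phase lies 5.0 kcal/mol under the calculated value. For the step as a whole, the calculation arrives at a reaction energy of -52.8 kcal/mol in electronic energy between the separate, relaxed molecules of the two sides at ωB97M-V/def2-TZVP//B3LYP-D3(BJ)/def2-SVP in the gas phase.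

Now the shape of the path and the geometry at its top. The path runs in one stage, over a saddle point with a single imaginary frequency of 583i cm-1. Start with the bond that breaks at the carbonyl carbon. C7-C4 runs from a C7-C4 distance of 1.49 Å at the reactant end of the path to a C7-C4 distance of 1.56 Å at the transition state. The forecast of 1.90 Å for C7-C4 is 0.34 Å longer than the calculated value. The new bond comes next. The finished product has a C7-N5 distance of 1.39 Å at the product end of the path, and the transition state has a C7-N5 distance of 2.12 Å at the transition state. The forecast of 1.95 Å for C7-N5 is 0.17 Å shorter than the calculated value. Along the chain, N5-N8 runs from an N5-N8 distance of 1.24 Å at the reactant end of the path to an N5-N8 distance of 1.76 Å at the transition state.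

How far has each bond come? For that question, charges are IAO charges and bond orders are Wiberg bond orders in the IAO basis, at B3LYP-D3(BJ)/def2-SVP. The nitrogen that leaves runs from N8 with a charge of 0.36 e at the reactant end of the path to N8 with a charge of 0.15 e at the transition state. The neighbouring atom runs from N5 with a charge of -0.32 e at the reactant end of the path to N5 with a charge of -0.26 e at the transition state. The optimised structure has a C7-N5 bond order of 0.18, a C7-C4 bond order of 0.80 and an N5-N8 bond order of 0.52. Beside them stand a C4-N5 bond order of 1.41 and an N8-N2 bond order of 2.85. The bond order of N5-N8 at the transition state, 0.52, is smaller than that of C7-C4, 0.80.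

Now the motion at the top of the climb. Of the stretching of the three forming and breaking bonds in the imaginary mode, N5-N8 makes up 70%, and of the stretching of the three forming and breaking bonds in the imaginary mode, C7-N5 makes up 28%. Of the stretching of the three forming and breaking bonds in the imaginary mode, C7-C4 makes up 2%. As for the sequence, along the path N5-N8 changes before C7-N5, and along the path N5-N8 changes before C7-C4. Set against both ends of the path, C7-N5 has made 16% of its change in bond order at the transition state, C7-C4 has made 22% of its change in bond order, and N5-N8 has made 64% of its change in bond order. The three forming and breaking bonds have made 34% of their change in bond order on average, with a synchronicity of 0.56 at the transition state. The blind forecast that the transition state would be central does not hold: the transition state is early.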